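How high a barrier separates the two molecules in this reaction from their product? Let us start from the drawing: `Br[C:6]#[N+:7][O-:8].C/[CH:2]=[CH:4]/c1ccccc1Cl>>C[C@H:2]1[C:6](Br)=[N:7][O:8][C@@H:4]1c1ccccc1Cl`. As drawn, from left to right, this step is a 1,3-dipolar cycloaddition of a nitrile oxide to an alkene. Partner A is `[O-:8][N+:7]#[C:6]Br`, which bears C6, N7 and O8, and partner B is `C/[CH:2]=[CH:4]/c1ccccc1Cl`, which bears C2 and C4.

What has to happen? Look at the labels. Two bonds form, C6-C2 and O8-C4. The product holds a five-membered ring, and you can walk round it yourself: C2, C6, N7, O8, C4. The triple bond C6-N7 drops to a double bond, and the double bond C2-C4 drops to a single bond. What sits on the reacting atoms? Bromine stays on C6, a methyl group stays on C2, and the chlorinated phenyl ring stays on C4.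

That leaves you with three questions. Does the path stop somewhere on the way? How far along does the saddle point lie? What does each partner pay to reach it?

On the path itself, the path runs in one stage. Now look at the saddle structure: the optimised geometry has 2.25 Å for C6-C2 and 2.52 Å for O8-C4 at the transition state. For comparison, the finished ring has C6-C2 measuring 1.51 Å at the product end of the path and O8-C4 measuring 1.45 Å.

Lengths give you distance, but what about bonding? For that, note that charges are IAO charges and bond orders are Wiberg bond orders in the IAO basis, at B3LYP-D3(BJ)/def2-SVP. The calculation finds a C6-C2 bond order of 0.26 at the transition state and an O8-C4 bond order of 0.15. Elsewhere in the structure you read a C6-N7 bond order of 2.07, a C2-C4 bond order of 1.60 and an O8-N7 bond order of 1.43. On the scale from reactant to product, C6-C2 has covered 26% of the way to its product bond order, and O8-C4 has covered 16% of the way to its product bond order. Along the path O8-C4 lags behind C6-C2. On average the two forming bonds stand at 21% of their change in bond order at the transition state, and the saddle point is early.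

Now the cost of getting there. Unless something else is named, barriers are counted from the separated molecules and given in electronic energy, in the gas phase, at ωB97M-V/def2-TZVP//B3LYP-D3(BJ)/def2-SVP. For this step the calculation gives a 9.9 kcal/mol barrier at ωB97M-V/def2-TZVP//B3LYP-D3(BJ)/def2-SVP in the gas phase, in electronic energy, above the separated molecules. How is the bending shared between the partners? The electronic distortion energy of partner A at B3LYP-D3(BJ)/def2-SVP in the gas phase, 13.6 kcal/mol, is larger than that of partner B, 3.4 kcal/mol. And the other side of the ledger? Here stands an electronic interaction energy of -12.7 kcal/mol between the two distorted partners at the transition state at B3LYP-D3(BJ)/def2-SVP in the gas phase.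

Where does the step end? The calculation closes it with a -58.9 kcal/mol reaction energy at ωB97M-V/def2-TZVP//B3LYP-D3(BJ)/def2-SVP in the gas phase, in electronic energy, between the separate, relaxed molecules of the two sides.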